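The question is what the barrier of this step is, and what becomes of that number when the kind of energy and the level of theory are varied on the same structures.

In the diene `FC(F)(F)[C:3]([CH:4]=[CH2:2])=[CH2:6]` the trifluoromethyl group sits on C3, next to the methylene end C6 and to C4, which carries the second methylene end C2. In the aldehyde `Fc1cccc(C[CH:7]=[O:1])c1` the carbon C7 is double-bonded to O1 and carries a methylene link to a fluorophenyl ring. The product is `Fc1cccc(C[C@H:7]2[CH2:6][C:3](C(F)(F)F)=[CH:4][CH2:2][O:1]2)c1`. The bonds C6-C7 and C2-O1 form, C3-C4 rises to a double bond, and C6-C3, C4-C2 and C7-O1 each drop to a single bond. At the transition state the reacting atoms form a ring of six atoms, endo. The step drawn here, read from left to right, is a hetero-Diels-Alder reaction of a diene with a heterodienophile.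

From the structures alone one would expect a poor pairing of the two partners. The forecaster reasoned that an aliphatic aldehyde was a weak dienophile. It reasoned that the trifluoromethyl group on C3 drained electron density from the diene. The forecaster concluded that the barrier would lie distinctly above that of an ordinary carbon cycloaddition. The forecaster reasoned that two pi bonds would be traded for two sigma bonds and a ring. It expected the strong carbonyl pi bond to temper the energy released.

Throughout what comes next, the level is ωB97M-V/def2-TZVP//B3LYP-D3(BJ)/def2-SVP in the gas phase, the energies are given in electronic energy and a barrier is counted from the separated molecules, unless something else is named. The calculation gives a barrier of 23.7 kcal/mol above the separated molecules, in electronic energy at ωB97M-V/def2-TZVP//B3LYP-D3(BJ)/def2-SVP in the gas phase. The blind forecast of 30.0 kcal/mol for the barrier in electronic energy above the separated molecules at ωB97M-V/def2-TZVP//B3LYP-D3(BJ)/def2-SVP in the gas phase lies 6.3 kcal/mol over the calculated value.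

Zero-point energy is the vibrational energy that a molecule keeps even in its lowest vibrational state. With that term included, the saddle point has a barrier of 25.8 kcal/mol above the separated molecules, in electronic energy with zero-point energy at ωB97M-V/def2-TZVP//B3LYP-D3(BJ)/def2-SVP in the gas phase. Enthalpy brings a barrier of 24.8 kcal/mol above the separated molecules, in enthalpy at ωB97M-V/def2-TZVP//B3LYP-D3(BJ)/def2-SVP in the gas phase. The step to harmonic free energy yields a barrier of 40.3 kcal/mol above the separated molecules, in free energy (harmonic, 1 atm) at ωB97M-V/def2-TZVP//B3LYP-D3(BJ)/def2-SVP in the gas phase. Treating the low modes after Grimme leads to a barrier of 40.9 kcal/mol above the separated molecules, in free energy (low modes after Grimme, 1 atm) at ωB97M-V/def2-TZVP//B3LYP-D3(BJ)/def2-SVP in the gas phase. The standard state comes next, and the harmonic treatment there has a barrier of 38.4 kcal/mol above the separated molecules, in free energy (harmonic, 1 M) at ωB97M-V/def2-TZVP//B3LYP-D3(BJ)/def2-SVP in the gas phase. The same standard state with the Grimme treatment has a barrier of 39.0 kcal/mol above the separated molecules, in free energy (low modes after Grimme, 1 M) at ωB97M-V/def2-TZVP//B3LYP-D3(BJ)/def2-SVP in the gas phase.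

Now the geometries stay fixed and the method varies. With the saddle point and the minima on both sides kept as optimised at B3LYP-D3(BJ)/def2-SVP, the barrier in electronic energy above the separated molecules in the gas phase comes to 16.6 kcal/mol at B3LYP-D3(BJ)/def2-SVP, 25.2 kcal/mol at B3LYP/6-31G(d), 15.5 kcal/mol at B3LYP-D3(BJ)/6-31G(d), 19.1 kcal/mol at M06-2X/6-31G(d) and 23.7 kcal/mol at ωB97M-V/def2-TZVP. Taken one at a time, set against B3LYP-D3(BJ)/def2-SVP, B3LYP/6-31G(d)//B3LYP-D3(BJ)/def2-SVP raises the barrier, counted from the separated molecules, by 8.6 kcal/mol; both barriers are in electronic energy in the gas phase. Next, set against B3LYP-D3(BJ)/def2-SVP, B3LYP-D3(BJ)/6-31G(d)//B3LYP-D3(BJ)/def2-SVP lowers the barrier, counted from the separated molecules, by 1.1 kcal/mol; both barriers are in electronic energy in the gas phase. Then, set against B3LYP-D3(BJ)/def2-SVP, M06-2X/6-31G(d)//B3LYP-D3(BJ)/def2-SVP raises the barrier, counted from the separated molecules, by 2.5 kcal/mol; both barriers are in electronic energy in the gas phase.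

What remains is where the step leads. The step has a -32.1 kcal/mol reaction energy between the separate, relaxed molecules of the two sides, in electronic energy at ωB97M-V/def2-TZVP//B3LYP-D3(BJ)/def2-SVP in the gas phase. The blind forecast of -17.0 kcal/mol for the reaction energy in electronic energy between the separate, relaxed molecules of the two sides at ωB97M-V/def2-TZVP//B3LYP-D3(BJ)/def2-SVP in the gas phase lies 15.1 kcal/mol over the calculated value. The path has a -26.4 kcal/mol reaction energy between the minima at the two ends of the path, in electronic energy at ωB97M-V/def2-TZVP//B3LYP-D3(BJ)/def2-SVP in the gas phase. The geometry's own method gives a -24.7 kcal/mol reaction energy between the minima at the two ends of the path, in electronic energy at B3LYP-D3(BJ)/def2-SVP in the gas phase.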